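`C=CC[N+:6](=[CH2:4])[O-:7].NC(=O)[CH:9]=[CH2:2]`

The bonds to make are C4-C2 and O7-C9, and C4-N6 and C2-C9 each drops to a single bond, in `C=CC[N+:6](=[CH2:4])[O-:7].NC(=O)[CH:9]=[CH2:2]>>C=CC[N:6]1[CH2:4][CH2:2][C@@H:9](C(N)=O)[O:7]1`. As drawn, from left to right, this step is a 1,3-dipolar cycloaddition of a nitrone to an alkene. On the left stands `C=CC[N+:6](=[CH2:4])[O-:7]`, the nitrone: N6 carries a formal positive charge and an allyl group, is double-bonded to the methylene carbon C4, and is single-bonded to O7, which has a formal negative charge. Beside it stands `[CH2:2]=[CH:9]C(N)=O`, acrylamide, whose alkene joins the methylene carbon C2 to C9; C9 carries one hydrogen and the carbamoyl group, with its amide nitrogen and carbonyl oxygen. The right side holds a single molecule, `C=CC[N:6]1[CH2:4][CH2:2][C@@H:9](C(N)=O)[O:7]1`. Its five-membered ring runs N6, C4, C2, C9, O7 and back to N6. N6 and O7 have no formal charge there, and N6 has three single bonds, to C4, to O7 and to the allyl group. C2, the methylene end of the alkene, is the carbon bonded to C4, and C9, the end bearing the carbamoyl group, is the carbon bonded to O7. C9 is drawn as a stereocentre, with hydrogen, the carbamoyl group, C2 and O7 as its four substituents. By reaction energy is meant the difference between the separate, relaxed molecules of the two sides; only the level of the energy changes: the geometries are those of B3LYP-D3(BJ)/def2-SVP; the comparison is of electronic energies in the gas phase. This step's reaction energy is -28.3 kcal/mol at B3LYP/def2-SVP and -36.0 kcal/mol at B3LYP-D3(BJ)/def2-SVP, a shift of -7.7 kcal/mol. Over 482 counted steps of this class, the shift has its median at -7.4 kcal/mol; -9.0 kcal/mol to -6.1 kcal/mol holds eight of ten; among those counted, this step lies inside that span. Given a further step of the class, take 7.4 kcal/mol off its reaction energy at B3LYP/def2-SVP to estimate the one at B3LYP-D3(BJ)/def2-SVP, allowing 1.6 kcal/mol, as far as that span reaches from the median; that margin is on the change of level alone. Applied to this step, the rule turns -28.3 kcal/mol into -35.7 kcal/mol (less 7.4 kcal/mol); the value computed at B3LYP-D3(BJ)/def2-SVP is -36.0 kcal/mol; the difference, 0.3 kcal/mol, is inside the margin.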